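Look at the two structures with me, and begin where the forecaster began. On seeing `C/[CH:2]=[C:5](\C)[CH:4](C)[C:9](C)=O` turn into `C[C:9](=O)[C:5]1(C)[CH:2](C)[CH:4]1C`, the forecaster thought of an acetyl group that wanders across a double bond while a small ring closes. You can read the bookkeeping off the drawings yourself. The acetyl carbon C9 sits on C4 in the reactant and on C5 in the product. That means C4-C9 breaks and C9-C5 forms. The bond C4-C2 forms as well, and with it the product has a ring of three carbons: C5, C2 and C4. Here is the whole change with its labels: `C[C:9](=O)[CH:4](C)/[C:5](C)=[CH:2]/C>>C[C:9](=O)[C:5]1(C)[CH:2](C)[CH:4]1C`.

What did the forecaster make of that? The forecaster pictured C9 bridged between C4 and C5 at the saddle point. It reasoned that the double bond would be given up and that the bond to the acetyl carbon would be stretched before any new bond could pay for it. The forecaster argued that the carbonyl group and the methyl groups should steady the partial radical centres somewhat. The forecaster judged that the closing of the small ring and the loss of the double bond should still make the step demanding, and the barrier was guessed on that reasoning. For the geometry, the forecaster expected C4-C9 to be clearly stretched at the saddle point. It thought that C4-C2 should still be long there, since ring closure was expected to trail the acetyl shift. The forecaster assumed that breaking and forming would both stand at about the middle of their change, so the transition state should be central.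

Now to the calculation, geometry first. The reacting atoms C4, C9, C5 and C2 form a ring of four atoms at the transition state, and that stationary point has a single imaginary frequency of 431i cm-1. How long is the bond that closes the ring? The optimised structure shows a C4-C2 distance of 2.08 Å at the transition state. On this length, the forecast of 2.15 Å for C4-C2 came out 0.07 Å too long, which counts as a hit. By the end of the path the same pair of atoms reaches a C4-C2 distance of 1.49 Å at the product end of the path.

And the bond that has to go? At the start you find a C4-C9 distance of 1.54 Å at the reactant end of the path. At the saddle point the computed geometry has a C4-C9 distance of 1.54 Å at the transition state. The forecast of 2.05 Å for C4-C9 came out 0.51 Å too long. The acetyl carbon's new contact completes the picture with a C9-C5 distance of 1.68 Å.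

What does the climb cost? A word on conventions before the number: barriers are counted from the minimum at the reactant end of the path; unless something else is named they are given in electronic energy, in the gas phase, at ωB97M-V/def2-TZVP//B3LYP-D3(BJ)/def2-SVP. The calculation finds a 79.5 kcal/mol barrier in electronic energy above the minimum at the reactant end of the path at ωB97M-V/def2-TZVP//B3LYP-D3(BJ)/def2-SVP in the gas phase. As for that height, the blind forecast of 44.0 kcal/mol for the barrier in electronic energy above the minimum at the reactant end of the path at ωB97M-V/def2-TZVP//B3LYP-D3(BJ)/def2-SVP in the gas phase came out 35.5 kcal/mol too low. Between the two ends of the path the computed change is a 5.2 kcal/mol reaction energy in electronic energy between the minima at the two ends of the path at ωB97M-V/def2-TZVP//B3LYP-D3(BJ)/def2-SVP in the gas phase.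

One question is left: how far have the bonds come when the top is reached? Lengths alone will not tell you, and you need bond orders for that; the bond orders are of Wiberg's kind, in the IAO basis and the charges are IAO charges, at B3LYP-D3(BJ)/def2-SVP. Take the three bonds one at a time. For the ring-closing bond, C4-C2 has covered 41% of the way to its product bond order at the transition state. For the acetyl carbon's new bond, C9-C5 has covered 66% of the way to its product bond order. For its old bond, C4-C9 has covered 9% of the way to its product bond order. The fourth bond on the list comes in with a C5-C2 bond order of 1.40. Over the whole set, the three forming and breaking bonds have made 39% of their change in bond order on average. Where on the path does that put the saddle point? Here the blind forecast that the transition state would be central does not hold: the transition state is early.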